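`CC(C)[C:4]#[C:9][C:1]1([O:7][S:8]C)CCC1`

Start with what sits on the reacting atoms. C1 is a carbon of a cyclobutane ring, and it carries both O7 and the alkyne carbon C9. O7 is joined to S8, and S8 bears a methyl group. The other alkyne carbon, C4, bears an isopropyl group. The reaction as drawn is `CC(C)[C:4]#[C:9][C:1]1([O:7][S:8]C)CCC1>>CC(C)[C:4]([S@:8](C)=[O:7])=[C:9]=[C:1]1CCC1`.

As drawn, from left to right, this step is a [2,3]-sigmatropic rearrangement of a propargylic sulfenate to an allenyl sulfoxide.

In the drawing, C4-S8 forms and C1-O7 breaks. C9-C1 rises to a double bond, C4-C9 drops from a triple to a double bond, and O7-S8 rises to a double bond. At the transition state the reacting atoms form a ring of five atoms.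

From these structures the forecaster reasoned that no charge separation would be needed. It thought that the sulfur lone pair would attack C4 while C1-O7 loosened. The tertiary carbon C1 should give up its oxygen easily. The isopropyl group on C4 should raise the barrier somewhat. The forecaster also expected a clearly exothermic reaction. It reasoned that the sulfoxide would be much more stable than the sulfenate.

How high is the climb? Before any figure, unless the sentence names something else, read every energy as electronic energy at ωB97M-V/def2-TZVP on geometries from B3LYP-D3(BJ)/def2-SVP in the gas phase and every barrier as measured from the reactant at its lowest located minimum. The calculation arrives at a barrier that comes to 24.4 kcal/mol in electronic energy above the reactant at its lowest located minimum at ωB97M-V/def2-TZVP//B3LYP-D3(BJ)/def2-SVP in the gas phase. As to that height, the blind forecast of 22.0 kcal/mol for the barrier in electronic energy above the reactant at its lowest located minimum at ωB97M-V/def2-TZVP//B3LYP-D3(BJ)/def2-SVP in the gas phase was 2.4 kcal/mol too low.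

Now walk through the kinds of energy, starting from that bare electronic figure. Next comes a barrier that comes to 22.9 kcal/mol in electronic energy with zero-point energy above the reactant at its lowest located minimum at ωB97M-V/def2-TZVP//B3LYP-D3(BJ)/def2-SVP in the gas phase. Enthalpy brings a barrier that comes to 22.7 kcal/mol in enthalpy above the reactant at its lowest located minimum at ωB97M-V/def2-TZVP//B3LYP-D3(BJ)/def2-SVP in the gas phase. The free energy step yields a barrier that comes to 23.9 kcal/mol in free energy (harmonic, 1 atm) above the reactant at its lowest located minimum at ωB97M-V/def2-TZVP//B3LYP-D3(BJ)/def2-SVP in the gas phase. Its counterpart with the low modes treated separately is a barrier that comes to 23.4 kcal/mol in free energy (low modes after Grimme, 1 atm) above the reactant at its lowest located minimum at ωB97M-V/def2-TZVP//B3LYP-D3(BJ)/def2-SVP in the gas phase.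

The standard state of a free energy for dissolved molecules is the fixed concentration at which each species is counted, in place of a fixed gas pressure. On that footing the calculation has a barrier that comes to 23.9 kcal/mol in free energy (harmonic, 1 M) above the reactant at its lowest located minimum at ωB97M-V/def2-TZVP//B3LYP-D3(BJ)/def2-SVP in the gas phase. The low-mode version reads as a barrier that comes to 23.4 kcal/mol in free energy (low modes after Grimme, 1 M) above the reactant at its lowest located minimum at ωB97M-V/def2-TZVP//B3LYP-D3(BJ)/def2-SVP in the gas phase.

Now keep the structures and change the method. One set of structures, the saddle point and the minima on both sides as optimised at B3LYP-D3(BJ)/def2-SVP, gives a barrier in electronic energy above the reactant at its lowest located minimum in the gas phase of 22.1 kcal/mol at B3LYP-D3(BJ)/def2-SVP, 16.8 kcal/mol at B3LYP-D3(BJ)/def2-TZVP, 23.8 kcal/mol at ωB97X-D/def2-TZVP and 24.4 kcal/mol at ωB97M-V/def2-TZVP. From B3LYP-D3(BJ)/def2-SVP to B3LYP-D3(BJ)/def2-TZVP//B3LYP-D3(BJ)/def2-SVP the barrier, counted from the reactant at its lowest located minimum, falls by 5.3 kcal/mol; both barriers are in electronic energy in the gas phase. From B3LYP-D3(BJ)/def2-SVP to ωB97X-D/def2-TZVP//B3LYP-D3(BJ)/def2-SVP the barrier, counted from the reactant at its lowest located minimum, rises by 1.7 kcal/mol; both barriers are in electronic energy in the gas phase.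

Where does the step lead? The path ends at `CC(C)[C:4](=[C:9]=[C:1]1CCC1)[S@:8](C)=[O:7]`, with S8 bonded to C4 and C1 as the ring end of the allene.

The path has a reaction energy of 9.8 kcal/mol in electronic energy between the minima at the two ends of the path at B3LYP-D3(BJ)/def2-SVP in the gas phase. The same path has a reaction energy of 2.7 kcal/mol in electronic energy between the minima at the two ends of the path at ωB97M-V/def2-TZVP//B3LYP-D3(BJ)/def2-SVP in the gas phase. The step has a reaction energy of 2.0 kcal/mol in electronic energy between the reactant and the product, each at its lowest located minimum at ωB97M-V/def2-TZVP//B3LYP-D3(BJ)/def2-SVP in the gas phase. The blind forecast of -20.0 kcal/mol for the reaction energy in electronic energy between the reactant and the product, each at its lowest located minimum at ωB97M-V/def2-TZVP//B3LYP-D3(BJ)/def2-SVP in the gas phase was 22.0 kcal/mol too low. By experiment this kind of rearrangement runs downhill, even where a calculation makes it uphill: in solution, propargylic sulfenates as a rule turn wholly into the allenyl sulfoxides.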